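`O=[C:5]([N:6]=[N+:3]=[N-:4])[C:9]1(c2cc(F)cc(F)c2)CC1>>[N:4]#[N:3].O=[C:5]=[N:6][C:9]1(c2cc(F)cc(F)c2)CC1`

`COC[C:9]1([C:5](=O)[N:6]=[N+:3]=[N-:4])CC1>>COC[C:9]1([N:6]=[C:5]=O)CC1.[N:3]#[N:4]`

The two reactions drawn here belong to one class: read from left to right, each is a Curtius rearrangement.

In both the 3,5-difluorophenyl member and the methoxymethyl member the reacting atoms are the same: a carbonyl carbon, C5, carries its oxygen and an azide chain running N6, N3, N4, and on its other side C5 is bonded to C9, a carbon of a three-membered ring. Each reactant is an acyl azide on a cyclopropane ring. C9 has four carbon neighbours: the two ring methylene carbons, C5 and the varied group.

The drawn bond changes are shared by the two reactions: C9-N6 forms, C9-C5 breaks and N6-N3 breaks. C5-N6 rises to a double bond, and N3 and N4 end as dinitrogen, with a triple bond between them. The products of each reaction are dinitrogen and an isocyanate, in which N6 stands between C9 and C5 and C5 keeps its oxygen. The three-membered ring is drawn intact on both sides, with C9 as one of its atoms.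

The one group that differs is the remaining substituent on C9. In the 3,5-difluorophenyl member it is a benzene ring bonded through one ring carbon, with fluorine on both positions meta to C9. In the methoxymethyl member it is a methylene carbon bonded to C9 and carrying a methoxy oxygen. Each group sits directly on C9, an atom that gains one bond and loses one. No bond inside either group changes as drawn.

Electronic energy and the level B3LYP-D3(BJ)/def2-SVP apply to every barrier here; no lower barrier is named where the two lie within 1.0 kcal/mol; each structure is the one optimised in the gas phase, with the solvent model added by a single-point calculation; either member's barrier starts from the reactant at its lowest located minimum.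

In the gas phase one finds a barrier of 38.5 kcal/mol for the 3,5-difluorophenyl member and of 41.2 kcal/mol for the methoxymethyl member: the two lie 2.7 kcal/mol apart, and the 3,5-difluorophenyl member has the lower barrier.

For the 3,5-difluorophenyl member the barrier in a conductor-like polarizable continuum model of toluene is 38.0 kcal/mol, for the methoxymethyl member it is 39.9 kcal/mol; between the two lies a gap of 1.9 kcal/mol, the 3,5-difluorophenyl member being the lower.

From the gas phase to the conductor-like model of toluene the 3,5-difluorophenyl member's barrier moves by -0.5 kcal/mol and the methoxymethyl member's by -1.3 kcal/mol; taken as the methoxymethyl member's barrier less the 3,5-difluorophenyl member's, the gap is +2.7 kcal/mol in the gas phase and +1.9 kcal/mol in the conductor-like model of toluene, a move of 0.8 kcal/mol.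

Among 238 counted pairs that 183 reactions of the class form, barriers move by 0.8 kcal/mol in the median, gaps by 0.1 kcal/mol, each taken without its sign; in eight of ten pairs the gap moves by 0.3 kcal/mol at most; of the 100 pairs whose gap is called in the gas phase, the order in the conductor-like model of toluene is the same in 91, the reverse in none and too close to call in 9; this pair is among those counted.

With a further pair of the class in view, the gap in the gas phase stands for the gap in the conductor-like model of toluene, give or take 0.3 kcal/mol in eight cases of ten; against a gap's 0.1 kcal/mol, a barrier's own median move is 0.8 kcal/mol: twice as much or more; how true the continuum model is lies outside these numbers.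

This pair's gap moves by 0.8 kcal/mol, beyond the allowance of 0.3 kcal/mol; the 3,5-difluorophenyl member has the lower barrier in the gas phase and in the conductor-like model of toluene alike: the order holds.

How often such an estimate holds was counted on some computed cases of the class; for further cases it may hold less often.

With the geometries unchanged, a better level, ωB97M-V/def2-TZVP, gives gas-phase barriers of 30.7 kcal/mol for the 3,5-difluorophenyl member and 32.3 kcal/mol for the methoxymethyl member. In toluene, by the same solvent shifts as above, they become 30.2 kcal/mol for the 3,5-difluorophenyl member and 31.0 kcal/mol for the methoxymethyl member, so there the two barriers are too close to rank.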